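Both paths start from the same two molecules and close the same kind of ring. One of them is `N#CC[C:8](CC#N)=[S+:2][O-:7]`, in which S2 stands between C8 and O7. S2 carries a formal positive charge and O7 a formal negative one, S2 is double-bonded to C8, and C8 holds two cyanomethyl groups. The other is the terminal alkyne `FC(F)(F)OC[C:5]#[CH:9]`, whose triple bond joins C9, which bears a hydrogen, to C5, which bears the methylene group of the trifluoromethoxymethyl side chain. C8 and O7 are the ends of a three-atom unit, and C5 and C9 are the ends of the triple bond. Joining end to end closes a ring of five atoms: S2, O7, C8 and the two alkyne carbons. On either path, two new bonds form, one from C8 and one from O7, each to an alkyne carbon. C8-S2 drops to a single bond, the triple bond between C5 and C9 becomes a double bond, and the drawn product carries no formal charges. The cyanomethyl groups and the side chain take no part in these drawn bond changes.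

The fork lies in which alkyne carbon goes to which end. On the substituted carbon at oxygen path, `N#CC[C:8](CC#N)=[S+:2][O-:7].FC(F)(F)OC[C:5]#[CH:9]>>N#CC[C:8]1(CC#N)[S:2][O:7][C:5](COC(F)(F)F)=[CH:9]1`, C8-C9 and O7-C5 form. On the substituted carbon at carbon path, `N#CC[C:8](CC#N)=[S+:2][O-:7].FC(F)(F)OC[C:5]#[CH:9]>>N#CC[C:8]1(CC#N)[S:2][O:7][CH:9]=[C:5]1COC(F)(F)F`, C8-C5 and O7-C9 form. Two questions stand open. How far have the new bonds come at each transition state? And what barrier does each path have?

Following the substituted carbon at oxygen path to its transition state, the optimised structure shows lengths of 2.17 Å for C8-C9 and 2.25 Å for O7-C5 at the transition state of the substituted carbon at oxygen path. To gauge how far these bonds have come, one scale serves throughout: bond orders are Wiberg bond orders in the IAO basis, at B3LYP-D3(BJ)/def2-SVP. On this scale, the two forming bonds have made 30% of their change in bond order on average at the transition state of the substituted carbon at oxygen path. The substituted carbon at carbon path pairs the atoms the other way round, and its transition state has lengths of 2.30 Å for C8-C5 and 2.11 Å for O7-C9 at the transition state of the substituted carbon at carbon path. For this structure too there is a figure for the progress of the bonds: the two forming bonds have made 30% of their change in bond order on average. On each path, the reacting atoms form a ring of five atoms at the transition state.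

With both structures in hand, the barriers come next. The level is ωB97M-V/def2-TZVP//B3LYP-D3(BJ)/def2-SVP in the gas phase, the energies are given in electronic energy and a barrier is counted from the separated molecules, unless something else is named. In the calculation, going from the substituted carbon at carbon path to the substituted carbon at oxygen path lowers the barrier in electronic energy above the separated molecules at ωB97M-V/def2-TZVP//B3LYP-D3(BJ)/def2-SVP in the gas phase by 3.1 kcal/mol, from 21.3 kcal/mol to 18.2 kcal/mol. On this basis, the substituted carbon at oxygen path is favoured over the substituted carbon at carbon path, of the paths computed.

What sets the two transition states apart? One question concerns how evenly the two forming bonds of each path advance. The synchronicity at the transition state of the substituted carbon at oxygen path, 0.78, is smaller than that at the transition state of the substituted carbon at carbon path, 0.95. Another concerns where each transition state lies on its path. The transition state is early in both paths.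

The products are a further point of contrast. Each holds the five-membered ring, and the two differ in the place of the side chain: in `N#CC[C:8]1(CC#N)[CH:9]=[C:5](COC(F)(F)F)[O:7][S:2]1` the carbon bearing it is bonded to O7, and in `N#CC[C:8]1(CC#N)[S:2][O:7][CH:9]=[C:5]1COC(F)(F)F` it is bonded to C8. How do the two reactions compare in energy from end to end? The reaction energy in electronic energy between the separate, relaxed molecules of the two sides at ωB97M-V/def2-TZVP//B3LYP-D3(BJ)/def2-SVP in the gas phase on the substituted carbon at carbon path, -56.4 kcal/mol, and that on the substituted carbon at oxygen path, -57.0 kcal/mol, are about the same.

And what of the barriers at the level of the geometries alone? The barrier in electronic energy above the separated molecules at B3LYP-D3(BJ)/def2-SVP in the gas phase on the substituted carbon at carbon path, 9.4 kcal/mol, and that on the substituted carbon at oxygen path, 8.4 kcal/mol, are about the same.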